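`C1CC1[C:5]#[N+:2][O-:4].C[C:8](C)=[CH2:3]`

What changes in the addition to `C=C(C)C` when the group on C5 is a cyclopropyl ring and when it is a hydrogen?

Start with the drawings and keep them side by side. The cyclopropyl member starts from `C1CC1[C:5]#[N+:2][O-:4]`, and the hydrogen member starts from `[CH:5]#[N+:2][O-:4]`. In both, C5 is triply bonded to N2, and N2 carries O4, with a positive charge drawn on N2 and a negative one on O4. The partner is the same in both: `C[C:8](C)=[CH2:3]`, with a methylene end at C3 and two methyl groups on C8.

Now read off the changes. C5-C3 forms, O4-C8 forms, C5-N2 drops to a double bond, and C3-C8 drops to a single bond. The new ring holds C8, O4, N2, C5 and C3, five atoms, and the products are `C[C:8]1(C)[CH2:3][C:5](C2CC2)=[N:2][O:4]1` and `C[C:8]1(C)[CH2:3][CH:5]=[N:2][O:4]1`. The varied group stands directly on C5, an atom that gains a bond. Nothing else differs between the two reactions.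

What does this one change do to the barrier? One convention covers the energies: what follows is electronic energy at ωB97M-V/def2-TZVP on geometries from B3LYP-D3(BJ)/def2-SVP in the gas phase wherever nothing else is named, with each barrier counted from the separated molecules. Going from the hydrogen member to the cyclopropyl member lowers the barrier in electronic energy above the separated molecules at ωB97M-V/def2-TZVP//B3LYP-D3(BJ)/def2-SVP in the gas phase by 1.4 kcal/mol, from 14.3 kcal/mol to 12.9 kcal/mol.

Next come the transition states. A second convention covers bonds and atoms: bond orders are Wiberg bond orders in the IAO basis and charges are IAO charges, at B3LYP-D3(BJ)/def2-SVP. Where on the path do the two members stand? The transition state is early in both members.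

The cyclopropyl group sits on C5, and the new bond at C5 is C5-C3. The other new bond to ask about is O4-C8, at the opposite end of the ring. How far has each of them come, and what charges sit on C3 and C8? The two members are about the same in the share of its change in bond order that C5-C3 has made, the share of its change in bond order that O4-C8 has made, the charge on C3 and the charge on C8, all at the transition state.

That leaves the atom that carries the group. What charge does C5 hold in each member? The charge on C5 at the transition state of the hydrogen member, -0.14 e, is more negative than that at the transition state of the cyclopropyl member, 0.03 e. And what about O4, the atom that bonds to C8? The optimised structures carry -0.36 e on O4 at the transition state of the cyclopropyl member and -0.34 e on O4 at the transition state of the hydrogen member.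

Where does each step end? The reaction energy in electronic energy between the separate, relaxed molecules of the two sides at ωB97M-V/def2-TZVP//B3LYP-D3(BJ)/def2-SVP in the gas phase for the hydrogen member, -51.3 kcal/mol, and that for the cyclopropyl member, -51.8 kcal/mol, are about the same.

A final look goes to the barrier from the method that produced the geometries. The barrier in electronic energy above the separated molecules at B3LYP-D3(BJ)/def2-SVP in the gas phase for the hydrogen member, 9.6 kcal/mol, is higher than that for the cyclopropyl member, 8.5 kcal/mol.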